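Two computed reactions are set side by side, `[H]/N=C1/C/[C:2](=N/[H])[O:11][CH:9]1C>>[H]/N=C(/C/[CH:2]=N/[H])[C:9](C)=[O:11]` as the first reaction and `C[C:5](C)([OH:1])[N:8](N)[NH2:3]>>C[C:5](C)([NH2:3])[N:8](N)[OH:1]` as the second reaction. Does the gap between the barrier of the ring-opening hydrogen shift and the barrier of the exchange of hydroxyl and amino groups between carbon and nitrogen stay open on the way from electronic energy to free energy, or does it close?

The first reaction starts from a five-membered ring, `[H]/N=C1/C/[C:2](=N/[H])[O:11][CH:9]1C`. Read in order, its ring atoms are an unlabelled carbon that carries an imino group, a methylene carbon, C2 with a second imino group, the ring oxygen O11, and C9, which is bonded back to the unlabelled carbon. C9 bears a methyl group and the hydrogen H9. C2 bears no hydrogen in the reactant: it is bonded to O11, to the methylene carbon and, by a double bond, to its imino nitrogen. The hydrogens of the reactant sit on the methyl group, the methylene carbon, C9 and the two imino nitrogens.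

In the drawn change the hydrogen H9 moves from C9 to C2. C2-H9 forms and C9-H9 breaks. C2-O11 breaks in the same step, and the ring opens. C9-O11 rises to a double bond. What stands at the end is an open chain, `[H]/N=C(/C/[CH:2]=N/[H])[C:9](C)=[O:11]`. C9 is now a ketone carbon, bonded to the methyl group, to O11 and to the carbon that keeps its imino group. C2 is the end of the chain, bonded to the former H9 and to its imino nitrogen. Both imino groups remain, and the methylene carbon remains between the two carbons that carry them. The carbon-oxygen double bond of the ketone is what the product has and the reactant lacks. At the saddle point of this step the reacting atoms C2, H9, C9 and O11 form a ring of four atoms.

The second reaction has no ring in its drawing. Its reactant, `C[C:5](C)([OH:1])[N:8](N)[NH2:3]`, is built around C5, a carbon with two methyl groups, the hydroxyl oxygen O1 and the nitrogen N8. N8 in turn carries two amino groups, one with the labelled nitrogen N3, the other unlabelled. Every bond in the reactant is a single bond. The hydrogens sit on the methyl groups, on O1 and on the amino nitrogens.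

Here two bonds form and two break. C5-N3 forms, N8-O1 forms, C5-O1 breaks and N8-N3 breaks. The hydroxyl group and the amino group of N3 change places: O1 moves from C5 to N8, and N3 moves from N8 to C5. The product, `C[C:5](C)([NH2:3])[N:8](N)[OH:1]`, has C5 with its two methyl groups, the amino group of N3 and the nitrogen N8, while N8 now holds the hydroxyl group and the unlabelled amino group. C5 and N8 stay bonded to each other throughout. Every bond in the product is again a single bond, and the same groups are present at the end as at the start, on exchanged sites. At the saddle point the reacting atoms C5, O1, N8 and N3 form a ring of four atoms.

Read side by side, the drawings share a few features. In each reaction the reacting atoms make a ring of four atoms at the saddle point, and each molecule holds carbon, nitrogen and oxygen and carries methyl groups. They part in much else. The first reaction has a ring that opens and double bonds in its drawing; the second reaction has neither. The molecule of the first reaction has eight heavy atoms, that of the second reaction seven. In the first reaction two bonds break and one forms; in the second reaction two break and two form. In the first reaction a hydrogen is itself one of the reacting atoms; in the second reaction every hydrogen stays on the atom that carries it, and the reacting atoms are all heavy atoms.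

Across the two drawings, one or more of the bonds that form or break in the first reaction end at a hydrogen atom, in the second reaction none does; both start from one molecule and end as one; the two are paired because their electronic barriers lie within 5.0 kcal/mol, their heavy atoms within three, they share no molecule and are not of one class. Each barrier is counted from the minimum at the reactant end of the path; all stand at ωB97M-V/def2-TZVP on geometries from B3LYP-D3(BJ)/def2-SVP in the gas phase. Temperature 298.15 K; zero-point and thermal terms from a frequency calculation at B3LYP-D3(BJ)/def2-SVP. The barrier of the first reaction, kind by kind, in kcal/mol: 89.1 (electronic energy), 83.2 (with zero-point energy), 83.7 (enthalpy), 83.5 (free energy, harmonic, 1 atm), 83.0 (free energy, low modes after Grimme, 1 M). For the second reaction, in kcal/mol: 87.2 in electronic energy, 83.1 with zero-point energy, 83.6 as an enthalpy, 82.8 as a free energy (harmonic, 1 atm), 82.7 as a free energy (low modes after Grimme, 1 M). From 1 atm to 1 M neither free-energy barrier moves: in each reaction one species becomes one saddle point. What is left of the last step once the standard state is set aside, -0.5 in the first reaction and -0.1 kcal/mol in the second, is the low modes' treatment after Grimme.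

In electronic energy the first reaction's barrier is the higher by 1.9 kcal/mol; in free energy (low modes after Grimme, 1 M) the two lie within 1.0 kcal/mol of each other: the gap has closed to within that mark. Zero-point energy changes the first reaction's barrier less the second's by -1.8, the step to enthalpy by 0.0, the step to free energy by +0.6 and the last step by -0.4 kcal/mol: -1.6 kcal/mol in all, from +1.9 kcal/mol in electronic energy to +0.3 kcal/mol in free energy (low modes after Grimme, 1 M); a plus raises the first reaction's barrier against the second's. Of the four steps zero-point energy moves the gap most; among pairs of this kind (a hydrogen at the changing bonds in one reaction alone; both from one molecule to one) chosen as this one is, computed alike, in which one step leads at all, it is that step in 74 of every 100; the parts of zero-point energy and of the step to free energy have opposite signs. With zero-point energy the first reaction's barrier changes by -5.9 and the second reaction's by -4.1 kcal/mol: the lower step is the first reaction's.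

In the ring-opening reaction as drawn, C9-H9 sits on the ring, at the carbon that carries the methyl group and O11. Before anything changes the first reaction has eight bonds to hydrogen as drawn, the second eleven. Above 2,500 cm-1 the first reaction has eight modes in the reactant and seven at the saddle point, the second eleven and eleven; in both the first count equals the number of bonds to hydrogen atoms; C9-H9, the one bond to hydrogen that breaks in the first reaction, stands beside one such mode that is missing at its saddle point; the second reaction has no bond to hydrogen that breaks and keeps every such mode. Of the two zero-point steps the modes above 2,500 cm-1 give -4.1 in the first reaction and +0.6 kcal/mol in the second, the lower in the first reaction; all other modes together give -1.8 in the first and -4.7 kcal/mol in the second. In this pair, as in 79 of 100 of its kind, the lower zero-point step is that of the reaction with a hydrogen among the atoms whose bonds form or break; here every pair of the kind is counted, whichever step leads, and only the two zero-point steps are compared. In the first reaction one stretch of a bond to hydrogen, a mode above 2,500 cm-1, is there in the reactant and not at the saddle point: that of the bond that breaks; its zero-point energy comes off the barrier; of the gap of 4.7 kcal/mol that the modes above 2,500 cm-1 put between the two zero-point steps, all other modes together close 2.9 kcal/mol again.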